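Exam question: for the step `C[N-:2][N+:1]#[C:4]c1ccc(F)cc1.c1csc([C:6]#[CH:7])c1>>C[n:2]1[n:1][c:4](-c2ccc(F)cc2)[cH:7][c:6]1-c1cccs1`, trace the path from the reactant end to the product end, and state where the transition state lies and how high the barrier stands.

The bonds change in a ring of five atoms: N2, N1 and C4 from one partner, C7 and C6 from the other. One partner is `C[N-:2][N+:1]#[C:4]c1ccc(F)cc1`. Its chain of three atoms runs from N2, which carries the methyl group and a formal negative charge, through N1, which carries a formal positive charge, to C4, which carries the para-fluorophenyl ring. As drawn, N1 is joined to N2 by a single bond and to C4 by a triple bond. The other partner is `[CH:7]#[C:6]c1cccs1`. Here C6 carries the thiophene ring, attached at a carbon next to sulfur, while C7 carries a hydrogen, and a triple bond joins C6 and C7.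

The drawing pairs the ends of the chain with the ends of the triple bond: C4 meets C7 and N2 meets C6, so two new bonds form, C4-C7 and N2-C6, and the ring closes. N1-N2, C4-N1 and C7-C6 also lie in that ring. No bond breaks as drawn. The product is `C[n:2]1[n:1][c:4](-c2ccc(F)cc2)[cH:7][c:6]1-c1cccs1`, with the methyl group on N2, the thiophene ring on C6, the fluorophenyl ring on C4 and the hydrogen on C7, which stands between C4 and C6.

The step drawn here, read from left to right, is a 1,3-dipolar cycloaddition of a nitrile imine to an alkyne.

Barriers are counted from the complex of the two partners; unless something else is named they are given in electronic energy, in the gas phase, at B3LYP-D3(BJ)/def2-SVP. The charges are IAO charges and the bond orders are of Wiberg's kind, in the IAO basis.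

Where on the path does the transition state lie? The transition state lies at 20% of the stretch of the path in which the bonds change. How high does it stand? The calculation gives a barrier in electronic energy above the complex of the two partners at B3LYP-D3(BJ)/def2-SVP in the gas phase that comes to 8.5 kcal/mol. Beside it stands a barrier in electronic energy above the complex of the two partners at ωB97M-V/def2-TZVP//B3LYP-D3(BJ)/def2-SVP in the gas phase that comes to 11.1 kcal/mol. At the transition state, how far have the two forming bonds changed? The two forming bonds have made 15% of their change in bond order at the transition state, on average: by that measure (under 40% early, over 60% late) it is early; where it lies on the way, in per cent of the stretch, is another measure. The path runs in one stage.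

At the transition state the atoms to look at are C4 with C7 and N2 with C6. 20% into the stretch of the path in which the bonds change, the electronic energy at B3LYP-D3(BJ)/def2-SVP in the gas phase stands at 8.5 kcal/mol above the complex of the two partners; C4-C7 is 2.32 Å long (bond order 0.23), N2-C6 is 2.54 Å long (0.15). Then take the same pairs, C4 with C7 and N2 with C6, once more. 49% into that stretch the energy stands at -8.2 kcal/mol; C4-C7 is 1.89 Å long (bond order 0.75), N2-C6 is 2.18 Å long (0.51).

The point at 49% of that stretch is not the path's end: its energy stands 97.8 kcal/mol above the minimum at the product end of the path. The step has a reaction energy of -106.0 kcal/mol in electronic energy between the minima at the two ends of the path at B3LYP-D3(BJ)/def2-SVP in the gas phase.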